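Let us change one group and nothing else: an isopropyl group in one molecule, a 2-chlorophenyl group in the other, both on the same carbon of a six-membered ring with two nitrogen atoms. We draw the isopropyl member as a whole reaction, `CC(C)c1cn[c:1]([O:6]/[CH:2]=[N:3]/C)nc1>>CC(C)c1cn[c:1]([N:3](C)[CH:2]=[O:6])nc1`, and beside it we write the reactant of the 2-chlorophenyl member, `C/[N:3]=[CH:2]/[O:6][c:1]1ncc(-c2ccccc2Cl)cn1`.

Let us read the drawing slowly. C1 sits between the two ring nitrogens and carries O6, and O6 carries C2, which is double-bonded to N3. In the product, C1-N3 forms and C1-O6 breaks. Along the chain, O6-C2 rises to a double bond and C2-N3 drops to a single bond. Our group stands on the ring carbon straight across from C1. That carbon gains and loses no bond, and it has no reacting atom as a neighbour.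

What does this swap do to the barrier? And what do we find at each transition state? What follows is electronic energy at ωB97M-V/def2-TZVP on geometries from B3LYP-D3(BJ)/def2-SVP in the gas phase, with each barrier counted from the reactant at its lowest located minimum, wherever nothing else is named. Setting the two members side by side, from the 2-chlorophenyl member to the isopropyl member the barrier in electronic energy above the reactant at its lowest located minimum at ωB97M-V/def2-TZVP//B3LYP-D3(BJ)/def2-SVP in the gas phase goes up by 1.9 kcal/mol, from 34.7 kcal/mol to 36.6 kcal/mol.

Now we go to the transition states and take the bonds one at a time. By bond order is meant the Wiberg bond order in the IAO basis, by charge the IAO charge, at B3LYP-D3(BJ)/def2-SVP. We start at the ring, with C1-N3: how far has this new bond come in each member? Then C1-O6: how far has the old bond gone? And what charges sit on C1, O6 and N3? The two members are about the same in the share of its change in bond order that C1-N3 has made, the share of its change in bond order that C1-O6 has made, the charge on C1, the charge on O6 and the charge on N3, all at the transition state. Where does each saddle point stand on its path? The transition state is central in both members.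

Now we move to the end of the step. In both products N3 carries the ring, a methyl group and C2, and C2 is double-bonded to O6. For these two ends of the path, the reaction energy in electronic energy between the reactant and the product, each at its lowest located minimum at ωB97M-V/def2-TZVP//B3LYP-D3(BJ)/def2-SVP in the gas phase for the 2-chlorophenyl member, -24.2 kcal/mol, and that for the isopropyl member, -23.8 kcal/mol, are about the same.

And what about the barrier with the method that supplied the geometries? The barrier in electronic energy above the reactant at its lowest located minimum at B3LYP-D3(BJ)/def2-SVP in the gas phase for the isopropyl member, 35.3 kcal/mol, is higher than that for the 2-chlorophenyl member, 33.6 kcal/mol.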